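Start with the groups on the left side of `Fc1ccccc1/[N:8]=[CH:9]/[C:4]1=[C:1]([CH3:6])CCC1>>Fc1ccccc1[NH:8]/[CH:9]=[C:4]1/CCC[C:1]1=[CH2:6]`: a methyl group, C6, sits on C1, the imine carbon C9 sits on the neighbouring ring carbon C4, and the imine nitrogen N8 carries an ortho-fluorophenyl group. As drawn, from left to right, this step is a [1,5] sigmatropic shift of hydrogen from a methyl group, cis to the imine carbon and facing the lone pair of nitrogen, to the nitrogen of a 1-azadiene, giving a dienamine. The reactant is a cyclopentene, a ring of five carbons. Its ring double bond joins C1 and C4, and its second double bond is the imine, C9-N8. The two double bonds are linked through the single bond C4-C9. C6 carries three hydrogens, and H6 is one of them, while N8 carries no hydrogen on this side. Counting along the chain C6, C1, C4, C9, N8 puts the nitrogen at position five from the methyl carbon. The product is an isomer of the reactant, and both molecules are neutral. In the product, C1 and C4 each carry an exocyclic double bond, and the two are linked through the single bond C1-C4. C6 is now a methylene end with two hydrogens, and N8 is an amine nitrogen bearing the former H6. One bond is new on the product side: H6-N8 forms. One bond is gone: H6-C6 breaks. C6-C1 rises to a double bond, and C4-C9 rises to a double bond. C1-C4 drops to a single bond, and C9-N8 drops to a single bond. Throughout this class one molecule becomes another; the level is B3LYP-D3(BJ)/def2-SVP in the gas phase, for geometries and harmonic frequencies too; each reaction energy is the difference between the reactant and the product, each at its lowest located minimum: what the product side has, less what the reactant side has. The electronic reaction energy of this step, 3.7 kcal/mol, becomes 4.7 kcal/mol with zero-point energy: the correction amounts to +1.0 kcal/mol. With the count of molecules unchanged no vibration is won from free motion or lost to it; each vibration holds zero-point energy even at absolute zero, and the correction comes from how stiff the vibrations are on either side. Over all 14,077 computed steps in which one molecule becomes another, whatever their class, none larger than 26 non-hydrogen atoms, the corrections centre on a median of 0.0 kcal/mol, with four in five between -0.9 kcal/mol and +1.8 kcal/mol; a step of an unknown class can go by its electronic reaction energy alone, give or take 1.8 kcal/mol. Among 71 counted steps of this class the median correction is +0.9 kcal/mol; +0.8 kcal/mol to +1.2 kcal/mol holds four in five; this step lies inside that range. To estimate the reaction energy with zero-point energy of a further step of this class, add 0.9 kcal/mol to its electronic reaction energy and allow 0.3 kcal/mol, that range's farthest reach from its median; it is the correction's spread that the margin measures: how accurate the reaction energy is at this level is another matter. On this step the coarser rule adds nothing: 3.7 kcal/mol against 4.7 kcal/mol computed, 1.0 kcal/mol apart, inside the coarser rule's margin of 1.8 kcal/mol. Worked with the class's median, 3.7 kcal/mol plus 0.9 kcal/mol comes to 4.6 kcal/mol, 0.1 kcal/mol from the computed 4.7 kcal/mol, inside the class's margin of 0.3 kcal/mol; of the two the class's rule lands nearer.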